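On the drawing `COc1cccc(S[C:4]([O:5][CH2:8][CH:3]=[CH2:9])=[S:7])c1>>COc1cccc(S[C:4](=[O:5])[S:7][CH2:9][CH:3]=[CH2:8])c1`, S7-C9 has to be made and O5-C8 has to be broken. The step drawn here, read from left to right, is a concerted [3,3] rearrangement of an O-allylic thiono compound to the S-allylic thiolo compound.

The starting molecule `[CH2:9]=[CH:3][CH2:8][O:5][C:4](=[S:7])Sc1cccc(OC)c1` is a dithiocarbonate built around one central carbon, C4. That carbon carries three heteroatoms: O5 by a single bond, S7 by a double bond, and another sulfur by a single bond. This other sulfur leads to a benzene ring, and the ring has a methoxy group in the meta position to it. O5 carries the allyl chain. Its methylene carbon C8 is bonded to O5, the next carbon C3 has one hydrogen, and C3 is doubly bonded to the terminal methylene carbon C9. S7 bears nothing but C4. C9, the atom it has to bond to, is the third carbon counted along the chain from O5.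

In the same step, C4-O5 rises to a double bond, S7-C4 drops to a single bond, C3-C9 drops to a single bond and C8-C3 rises to a double bond. At the saddle point the reacting atoms form a ring of six atoms, in the chair shape. The product `[CH2:8]=[CH:3][CH2:9][S:7][C:4](=[O:5])Sc1cccc(OC)c1` has a carbonyl oxygen O5 on C4, a new allyl group on S7 through C9, and a terminal methylene at C8.

Counted from the reactant at its lowest located minimum: electronic energies, gas phase, geometries from B3LYP-D3(BJ)/def2-SVP throughout. 25.9 kcal/mol at B3LYP-D3(BJ)/def2-SVP, 24.3 kcal/mol at B3LYP-D3(BJ)/def2-TZVP: this step's barrier moves by -1.6 kcal/mol between the two. In its class, 201 steps computed alike, the same change comes to -1.4 kcal/mol in the median and to between -2.1 kcal/mol and -0.8 kcal/mol in eight of ten: this step lies inside that span. Take the barrier at B3LYP-D3(BJ)/def2-SVP of a next step computed alike and add the median of its class; the barrier at B3LYP-D3(BJ)/def2-TZVP should lie within 0.7 kcal/mol of that: of the steps counted, eight of ten or more bear that out. This step's own barriers, 25.9 kcal/mol at B3LYP-D3(BJ)/def2-SVP and 24.3 kcal/mol at B3LYP-D3(BJ)/def2-TZVP, differ by 1.6 kcal/mol; adding the median gives 24.5 kcal/mol and leaves 0.2 kcal/mol: within the allowance. The 201 steps counted do not include this step.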